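`C[C:3](=O)[C@:5]1(C)[CH:4]=[CH:7][C:1](C(F)(F)F)=[CH:6]1`

Start with what the drawing settles. On C5 of the five-membered ring sit a methyl group and an acetyl group, whose carbonyl carbon is C3. The ring neighbours of C5 are C4, which bears one hydrogen, and C6, and the trifluoromethyl group stands on C1.

`C[C:3](=O)[C@:5]1(C)[CH:4]=[CH:7][C:1](C(F)(F)F)=[CH:6]1>>C[C:3](=O)[C@H:4]1[C:5](C)=[CH:6][C:1](C(F)(F)F)=[CH:7]1`

The step drawn here, read from left to right, is a [1,5]-sigmatropic shift of an acyl group around a cyclopentadiene ring.

The bond changes can be read from the two sides. C3-C4 forms, and C3-C5 breaks. C5-C6 rises to a double bond, and so does C7-C1. C4-C7 drops to a single bond, and so does C1-C6.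

What could be guessed before any calculation? The forecaster reasoned that C3 could hold partial bonds to C4 and C5 at once. It thought that the oxygen lone pairs and the carbonyl pi system would spread the developing charge. An acyl group should therefore cross the ring edge more easily than a plain alkyl group or a hydrogen. The trifluoromethyl group was thought to matter only slightly to the barrier. The forecaster expected the step to run downhill. It reasoned that a methyl group on an alkene carbon would give a more substituted and more stable double bond.

A sceptic first has to ask what a barrier is counted in. Unless something else is named, an energy here is an electronic energy at ωB97M-V/def2-TZVP on geometries from B3LYP-D3(BJ)/def2-SVP in the gas phase, and a barrier is counted from the reactant at its lowest located minimum. How high is the saddle point itself? The calculation returns a 21.0 kcal/mol barrier in electronic energy above the reactant at its lowest located minimum at ωB97M-V/def2-TZVP//B3LYP-D3(BJ)/def2-SVP in the gas phase. The blind forecast of 22.0 kcal/mol for the barrier in electronic energy above the reactant at its lowest located minimum at ωB97M-V/def2-TZVP//B3LYP-D3(BJ)/def2-SVP in the gas phase lies 1.0 kcal/mol over the calculated value and counts as a hit.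

Does vibration alter that answer? Zero-point terms bring a 20.3 kcal/mol barrier in electronic energy with zero-point energy above the reactant at its lowest located minimum at ωB97M-V/def2-TZVP//B3LYP-D3(BJ)/def2-SVP in the gas phase. The next rung, with thermal terms, carries a 19.9 kcal/mol barrier in enthalpy above the reactant at its lowest located minimum at ωB97M-V/def2-TZVP//B3LYP-D3(BJ)/def2-SVP in the gas phase.

What does a rate actually need? The height that enters the rate constant of the step is the cost of reaching the saddle point with thermal motion and disorder counted in. Here the harmonic treatment yields a 21.3 kcal/mol barrier in free energy (harmonic, 1 atm) above the reactant at its lowest located minimum at ωB97M-V/def2-TZVP//B3LYP-D3(BJ)/def2-SVP in the gas phase. Going from electronic energy to free energy (harmonic, 1 atm) at B3LYP-D3(BJ)/def2-SVP in the gas phase moves the barrier, counted from the reactant at its lowest located minimum, by 0.3 kcal/mol, which counts as about the same. Handling the low modes after Grimme yields a 20.8 kcal/mol barrier in free energy (low modes after Grimme, 1 atm) above the reactant at its lowest located minimum at ωB97M-V/def2-TZVP//B3LYP-D3(BJ)/def2-SVP in the gas phase.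

Does the standard state carry any weight? The harmonic figure now stands as a 21.3 kcal/mol barrier in free energy (harmonic, 1 M) above the reactant at its lowest located minimum at ωB97M-V/def2-TZVP//B3LYP-D3(BJ)/def2-SVP in the gas phase. The Grimme figure stands as a 20.8 kcal/mol barrier in free energy (low modes after Grimme, 1 M) above the reactant at its lowest located minimum at ωB97M-V/def2-TZVP//B3LYP-D3(BJ)/def2-SVP in the gas phase.

Where does the step lead? The path ends with a reaction energy of -3.0 kcal/mol in electronic energy between the minima at the two ends of the path at B3LYP-D3(BJ)/def2-SVP in the gas phase. The step shows a reaction energy of -2.5 kcal/mol in electronic energy between the minima at the two ends of the path at ωB97M-V/def2-TZVP//B3LYP-D3(BJ)/def2-SVP in the gas phase. The two sides give a reaction energy of -2.5 kcal/mol in electronic energy between the separate, relaxed molecules of the two sides at ωB97M-V/def2-TZVP//B3LYP-D3(BJ)/def2-SVP in the gas phase. The blind forecast of -4.0 kcal/mol for the reaction energy in electronic energy between the separate, relaxed molecules of the two sides at ωB97M-V/def2-TZVP//B3LYP-D3(BJ)/def2-SVP in the gas phase lies 1.5 kcal/mol under the calculated value and counts as a hit.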